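What actually changes in this step, `C[SiH:9](C)[C:7](C1CCCC1)=[O:2]>>C[SiH:9](C)[O:2][C:7]C1CCCC1`, and how high is its barrier?

A new bond, Si9-O2, has to be made, and Si9-C7 has to be broken. As drawn, from left to right, this step is a 1,2-shift of silicon from carbon to oxygen in an acylsilane. Let us take the reactant one atom at a time. Si9 carries two methyl groups and one hydrogen, and its fourth bond goes to C7. C7 is the carbonyl carbon: it is doubly bonded to O2, and its remaining bond goes to a carbon of a cyclopentane ring, a saturated ring of five carbons. O2 is bonded to C7 alone, so it is the terminal atom of the carbonyl group. In the product O2 stands between Si9 and C7, and C7-O2 drops to a single bond. Si9 now bears O2 in place of C7. C7 now bears only O2 and the ring carbon: as drawn it has two bonds and no hydrogen, which makes it a carbene centre.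

On geometries from B3LYP-D3(BJ)/def2-SVP throughout: electronic energies in the gas phase, with barriers from the reactant at its lowest located minimum. This step's barrier reads 37.4 kcal/mol at B3LYP-D3(BJ)/def2-SVP and 33.9 kcal/mol at B3LYP-D3(BJ)/def2-TZVP, a move by -3.5 kcal/mol. Eight of ten of the 87 steps of its class computed alike show a move between -4.1 kcal/mol and -3.2 kcal/mol, with a median of -3.6 kcal/mol: this step lies inside that span. In eight of ten or more of these steps the class's median, added to the barrier at B3LYP-D3(BJ)/def2-SVP, gave the barrier at B3LYP-D3(BJ)/def2-TZVP to within 0.5 kcal/mol: on a next step of the class computed alike allow for that much. This step's own barriers, 37.4 kcal/mol at B3LYP-D3(BJ)/def2-SVP and 33.9 kcal/mol at B3LYP-D3(BJ)/def2-TZVP, differ by 3.5 kcal/mol; with the median added the sum reads 33.8 kcal/mol and misses by 0.1 kcal/mol: within the allowance. This step does not belong to the 87 steps counted.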